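`N#CC/[CH:2]=[S+:5]/[O-:9].FC(F)(F)[C:1]#[CH:4]`

Five reacting atoms make the ring in which the bonds change: C2, S5 and O9 from one molecule, C1 and C4 from the other. Everything below is about that ring and what hangs on it.

The three-atom unit C2, S5, O9 belongs to `N#CC/[CH:2]=[S+:5]/[O-:9]`. C2 is double-bonded to S5 and carries one hydrogen and a cyanomethyl group, a methylene that bears the cyano group. S5 has the formal positive charge, and O9, bonded to S5, has the formal negative charge. As drawn, the cyanomethyl group stands trans to O9 across the double bond at C2. Neither the methylene nor the cyano group is among the reacting atoms.

The other molecule is trifluoropropyne, `FC(F)(F)[C:1]#[CH:4]`. C1 and C4 are joined by the triple bond. C4 is the terminal carbon and has one hydrogen; C1 carries the trifluoromethyl group.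

Now the changes, all in one step. C2-C4 forms, joining the two hydrogen-bearing carbons, and O9-C1 forms, joining the oxygen to the carbon with the trifluoromethyl group. These two new bonds close the ring. C2-S5 drops to a single bond, and C4-C1 drops to a double bond. The formal charges on sulfur and oxygen are gone from the drawn product.

The product is `N#CC[C@H:2]1[S:5][O:9][C:1](C(F)(F)F)=[CH:4]1`, a neutral five-membered ring containing adjacent sulfur and oxygen atoms. Going round it: C2, S5, O9, C1, C4, and back to C2. The cyanomethyl group stays on C2, which now also has its hydrogen and two ring bonds and is drawn as a stereocentre. The trifluoromethyl group stays on C1, which is bonded to O9 and double-bonded to C4. C4 keeps its hydrogen.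

As drawn, this reaction is a 1,3-dipolar cycloaddition of a sulfine (a thiocarbonyl oxide) to an alkyne; a card of that class is counted over 44 such reactions that we have computed ourselves, each with a path that joins its two ends; all of them are computed here along the path that bonds the substituted carbon of the alkyne to the oxygen end of the dipole, and vary in the group trans to the oxygen on the thiocarbonyl S-oxide's hydrogen-bearing carbon and in the group on the triple bond. Energies are electronic energies at ωB97M-V/def2-TZVP//B3LYP-D3(BJ)/def2-SVP in the gas phase; a barrier counts from the separated molecules. From 15.9 kcal/mol to 20.4 kcal/mol run the middle eight tenths of the card's barriers; the median of all is 17.9 kcal/mol. The card's test on itself: each member is left out in turn and given the median of the others; the mean absolute error is 1.3 kcal/mol, and 75% of the estimates lie within two kcal/mol. Left out in its turn, this reaction is given 17.9 kcal/mol. Its calculated barrier is 18.6 kcal/mol. This barrier lies inside the span in which eight of ten of the card's barriers lie. The estimate came out 0.7 kcal/mol too low, a miss smaller than the card's mean error of 1.3 kcal/mol. At the saddle point, C2-C4: between 2.06 Å and 2.24 Å in eight of ten of the card's reactions, 2.09 Å by the card's estimate, 2.24 Å in the calculation; O9-C1: between 2.13 Å and 2.42 Å in eight of ten of the card's reactions, 2.36 Å by the card's estimate, 2.14 Å in the calculation. As judged by how far its bonds have changed, the saddle point is early.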